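`Fc1c(F)c(F)c(/[CH:7]=[S+:9]/[O-:5])c(F)c1F.CS[CH:8]=[CH2:1]`

The sulfine carbon C7 carries a pentafluorophenyl ring and is double-bonded to S9, which also bears O5. On the alkene, C8 carries the methylthio group, while C1 is a methylene end. The step is drawn as `Fc1c(F)c(F)c(/[CH:7]=[S+:9]/[O-:5])c(F)c1F.CS[CH:8]=[CH2:1]>>CS[C@H:8]1[C@H:7](c2c(F)c(F)c(F)c(F)c2F)[S:9][O:5][CH2:1]1`. The step drawn here, read from left to right, is a 1,3-dipolar cycloaddition of a sulfine (a thiocarbonyl oxide) to an alkene. Two bonds form, C7-C8 and O5-C1, while C7-S9 and C8-C1 each drop to a single bond. The product ring runs through C8, C7, S9, O5 and C1, five atoms in all.

The forecaster reasoned that the pentafluorophenyl group would make C7 the electrophilic end of the dipole. It also expected that group to lower the dipole's unoccupied orbital. The forecaster thought the methylthio group would make the alkene electron rich. An electron-poor dipole meeting an electron-rich alkene should keep the barrier down. For the reaction energy, the forecaster reasoned that two pi bonds would give way to two sigma bonds. It expected the charge-separated sulfur-oxygen unit to relax to a neutral single bond. The forecaster concluded that this trade should release energy. It thought the new ring and the lost conjugation between sulfine and aryl ring would pay back part of that gain.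

Several numbers can be quoted for this one saddle point, each correct on its own terms. Barriers are counted from the separated molecules; unless something else is named they are given in electronic energy, in the gas phase, at ωB97M-V/def2-TZVP//B3LYP-D3(BJ)/def2-SVP. This step's numbers are for its exo transition state. For this step the calculation finds a barrier in electronic energy above the separated molecules at ωB97M-V/def2-TZVP//B3LYP-D3(BJ)/def2-SVP in the gas phase that comes to 22.6 kcal/mol. The blind forecast of 16.0 kcal/mol for the barrier in electronic energy above the separated molecules at ωB97M-V/def2-TZVP//B3LYP-D3(BJ)/def2-SVP in the gas phase lies 6.6 kcal/mol under the calculated value.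

Now the second starting point, the complex of the two partners. Here the calculation arrives at a barrier in electronic energy above the complex of the two partners at ωB97M-V/def2-TZVP//B3LYP-D3(BJ)/def2-SVP in the gas phase that comes to 30.1 kcal/mol. As for the gap between the two zeros, counted from the complex of the two partners the barrier in electronic energy at B3LYP-D3(BJ)/def2-SVP in the gas phase is 11.9 kcal/mol higher than counted from the separated molecules. One caution: in a basis of this size each partner borrows the other's basis functions once the two are close, which lowers the complex and the transition state by a few kcal/mol against the separated molecules (basis-set superposition).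

The geometries stay fixed in what comes next, and only the method for the energy changes. Side by side, the barrier in electronic energy above the separated molecules in the gas phase, always with the saddle point and the minima on both sides as optimised at B3LYP-D3(BJ)/def2-SVP, comes to 11.0 kcal/mol at B3LYP-D3(BJ)/def2-SVP, 21.8 kcal/mol at B3LYP/6-31G(d), 11.5 kcal/mol at B3LYP-D3(BJ)/6-31G(d) and 22.6 kcal/mol at ωB97M-V/def2-TZVP. Two of these values can be set against the level of the geometries. Going from B3LYP-D3(BJ)/def2-SVP to B3LYP/6-31G(d)//B3LYP-D3(BJ)/def2-SVP, in electronic energy in the gas phase, raises the barrier, counted from the separated molecules, by 10.8 kcal/mol. Going from B3LYP-D3(BJ)/def2-SVP to B3LYP-D3(BJ)/6-31G(d)//B3LYP-D3(BJ)/def2-SVP, in electronic energy in the gas phase, moves the barrier, counted from the separated molecules, by 0.5 kcal/mol, which counts as about the same.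

The path ends at the product. The two minima differ by a reaction energy of -25.4 kcal/mol in electronic energy between the minima at the two ends of the path at ωB97M-V/def2-TZVP//B3LYP-D3(BJ)/def2-SVP in the gas phase. The geometry's own level has a reaction energy of -27.6 kcal/mol in electronic energy between the minima at the two ends of the path at B3LYP-D3(BJ)/def2-SVP in the gas phase. The separate molecules show a reaction energy of -32.9 kcal/mol in electronic energy between the separate, relaxed molecules of the two sides at ωB97M-V/def2-TZVP//B3LYP-D3(BJ)/def2-SVP in the gas phase. The blind forecast of -27.0 kcal/mol for the reaction energy in electronic energy between the separate, relaxed molecules of the two sides at ωB97M-V/def2-TZVP//B3LYP-D3(BJ)/def2-SVP in the gas phase lies 5.9 kcal/mol over the calculated value.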